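Take the bonds that have to be made and broken in `COC(OC)[C@H:2]1[O:8][C:7](=O)[C:1]1(C)C>>COC(OC)[CH:2]=[C:1](C)C.O=[C:7]=[O:8]`, and name them by their atom labels. What goes? C1-C7 breaks, and C2-O8 breaks. What is made? No new link appears between atoms that were apart: C1-C2 rises to a double bond, and O8-C7 rises to a double bond. So you count two bonds lost and two single bonds turned into double ones, all among the same four atoms.

Now read the reactant atom by atom. How big is its ring? Four atoms: you walk from C1 to C2, from C2 to O8, from O8 to C7, and from C7 back to C1. C7 is a carbonyl carbon: it holds a doubly bonded oxygen outside the ring, and it is joined to O8 as well, so the ring is a lactone. C1 carries two methyl groups. C2 carries one hydrogen and the dimethoxymethyl group, and it is the one stereocentre as drawn.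

Walk round the ring again and say what each bond does. C1-C2 gains double-bond character, C2-O8 breaks, O8-C7 gains double-bond character, and C7-C1 breaks. The changes alternate round the ring, so the ring splits into two pairs of atoms: C1 with C2, and O8 with C7.

Where does each pair go? C1 and C2 become the alkene `COC([CH:2]=[C:1](C)C)OC`, with the two methyl groups on C1 and the hydrogen and the dimethoxymethyl group on C2. O8 and C7 leave with the carbonyl oxygen as carbon dioxide, `O=C=O`. One molecule goes in, and two come out. The stereocentre at C2 is gone in the alkene as drawn, and the two methoxy groups stay on their carbon throughout.

Each number in a solvent rests on single points at the gas-phase geometries, in electronic energy at B3LYP-D3(BJ)/def2-SVP, and is set against the gas phase; the barrier is counted from the minimum at the reactant end of the path; up to 0.5 kcal/mol counts as about the same. For this ring cleavage the calculation finds a barrier of 39.8 kcal/mol in the gas phase. For acetonitrile, the conductor-like model lowers the barrier by 1.5 kcal/mol; SMD lowers it by 1.2 kcal/mol. For toluene, the conductor-like model lowers the barrier by 0.7 kcal/mol; SMD lowers it by 0.3 kcal/mol: the second counts as about the same as in the gas phase. Of the two solvents in the conductor-like model, acetonitrile gives the lower barrier, by 0.8 kcal/mol. By charge is meant the IAO charge. The labelled atoms are C1, C2, C7 and O8 as drawn: C1-C7 and C2-O8 break, while C1-C2 and O8-C7 each rise to a double bond. The labelled atoms bear 0.26 e more charge, whatever its sign, at the transition state than at the reactant end of the path. In every 100 steps computed alike whose labelled atoms bear over 0.10 e more charge, signs aside, at the transition state, acetonitrile in the conductor-like model lowers the barrier in 64, raises it in 16 and leaves it about the same in 20: this step belongs to the 64 with the lower barrier; in SMD acetonitrile lowers this step's barrier.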